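`C/C(C(F)F)=[C:1]1/[CH2:6][C:4](=O)[O:5]1`

The bonds to break are C6-C1 and C4-O5, and no two atoms that stand apart on the left are joined on the right: `C/C(C(F)F)=[C:1]1/[CH2:6][C:4](=O)[O:5]1>>CC(C(F)F)=[C:1]=[O:5].O=[C:4]=[CH2:6]`. The step drawn here, read from left to right, is a [2+2] cycloreversion of a 4-alkylidene beta-lactone to two ketenes.

What is the molecule on the left? It is a lactone whose ring has four atoms, one of them oxygen. C1 is bonded to O5 and to C6, and C4 is bonded to the same two atoms and carries the carbonyl oxygen. C6 is a methylene carbon with two hydrogens, while neither C1 nor C4 bears a hydrogen. Outside the ring, C1 has a double bond to a carbon that bears a methyl group and a difluoromethyl group.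

What happens to the two ring bonds that are not broken? O5-C1 rises to a double bond, and C6-C4 rises to a double bond.

What are the two molecules on the right? Each is a ketene. In `CC(=[C:1]=[O:5])C(F)F`, C1 is the central carbon, between O5 and the carbon with the methyl and difluoromethyl groups. In `[CH2:6]=[C:4]=O`, C4 is the central carbon, between its oxygen and the methylene end C6.

Both levels are run on one set of geometries, from B3LYP-D3(BJ)/def2-SVP; the energies are electronic, in the gas phase; by reaction energy is meant the difference between the separate, relaxed molecules of the two sides. This step's reaction energy is 26.9 kcal/mol at B3LYP/def2-SVP and 30.4 kcal/mol at B3LYP-D3(BJ)/def2-SVP; the shift is +3.5 kcal/mol. Over 54 counted steps of this class, the shift has its median at +3.9 kcal/mol; +3.2 kcal/mol to +5.5 kcal/mol holds eight of ten; among those counted, this step lies inside that span. Given a further step of the class, its reaction energy at B3LYP/def2-SVP plus 3.9 kcal/mol stands for the one at B3LYP-D3(BJ)/def2-SVP, allowing 1.6 kcal/mol, that span's farthest reach from its median; that margin is on the change of level alone. On this step: 26.9 kcal/mol plus 3.9 kcal/mol gives 30.8 kcal/mol; at B3LYP-D3(BJ)/def2-SVP the calculation gives 30.4 kcal/mol, a gap of 0.4 kcal/mol, inside the margin.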